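Start with the groups you can read off this reaction, on and next to its reacting atoms: `O=c1o[cH:1][c:3](-c2ccccc2)[cH:5][cH:4]1.OC[C:2]#[CH:6]>>O=C1O[C@@H:1]2[C:3](c3ccccc3)=[CH:5][C@H:4]1[CH:6]=[C:2]2CO`. As drawn, from left to right, this step is a Diels-Alder reaction of a 2-pyrone with an alkyne.

What do you see on the left? The pyrone is a six-membered ring of five carbons and one oxygen, with the carbonyl carbon beside the ring oxygen. C1 carries a hydrogen and is bonded to the ring oxygen. C4 carries a hydrogen and is bonded to the carbonyl carbon. C3, next to C1, bears a phenyl group, and C5, between C3 and C4, carries a hydrogen. Its partner is an alkyne with a free end: C6 carries a hydrogen, and C2 bears a hydroxymethyl group.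

Which bonds are new on the product side? There are two: C4-C6 forms and C1-C2 forms. And what is gone? Every pair of atoms bonded on the left is still bonded on the right, and what you read instead is a change of bond type. C3-C1 drops to a single bond, C4-C5 drops to a single bond, C5-C3 rises to a double bond, and C6-C2 drops to a double bond.

What is the molecule on the right, then? You now have a bicyclic ester, with C1 and C4 as its bridgeheads. Three bridges of two atoms each link them: the ring oxygen with the carbonyl carbon, C3 with C5, and C2 with C6. Look at C1 in this product: the phenyl-bearing C3 and the hydroxymethyl-bearing C2 both flank it.

Reaction energies are differences between the separate, relaxed molecules of the two sides; the energies are electronic, in the gas phase; both levels are run on one set of geometries, from B3LYP-D3(BJ)/def2-SVP. From B3LYP-D3(BJ)/def2-SVP to ωB97M-V/def2-TZVP this step's reaction energy goes from -42.5 kcal/mol to -43.4 kcal/mol: a shift of -0.9 kcal/mol. Over 389 counted steps of this class, the shift has its median at -2.1 kcal/mol; -3.2 kcal/mol to -1.2 kcal/mol holds eight of ten; among those counted, this step lies over that span. Given a further step of the class, the reaction energy at ωB97M-V/def2-TZVP is estimated as the one at B3LYP-D3(BJ)/def2-SVP less 2.1 kcal/mol, usually to within 1.1 kcal/mol, as far as that span reaches from the median; the margin is on the shift between the two levels alone, not on how accurate either level is. For this step the rule yields -42.5 kcal/mol less 2.1 kcal/mol, that is -44.6 kcal/mol; at ωB97M-V/def2-TZVP the calculation gives -43.4 kcal/mol; the difference, 1.2 kcal/mol, is outside the margin.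

How often such an estimate holds was counted on some computed cases of the class; for further cases it may hold less often.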